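`C1COC(C[C:9]#[CH:7])O1.C[S:4][OH:8]`

Look at the bonds: C7-H8 has to form, C9-S4 has to form, and O8-H8 has to break, as you see in `C1COC(C[C:9]#[CH:7])O1.C[S:4][OH:8]>>C[S@:4]([C:9](CC1OCCO1)=[CH2:7])=[O:8]`. Who are the partners? On the left you have a terminal alkyne, with C7 carrying its hydrogen and C9 carrying a methylene group attached to a five-membered ring with two oxygens. Beside it stands a second molecule in which S4 holds a methyl group and O8, and O8 holds H8. On the right, the former H8 sits on C7, S4 sits on C9, and O8 stays on S4. C7-C9 is drawn triple on the left and double on the right, and S4-O8 goes from single to double.

As drawn, from left to right, this step is a syn addition of a sulfenic acid to an alkyne over five centres, giving the vinyl sulfoxide.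

So what do you want to know? How high is the saddle point between these two ends? Counted from where? And how far does the number move when the method changes? Let us fix a convention. What follows is electronic energy at ωB97M-V/def2-TZVP on geometries from B3LYP-D3(BJ)/def2-SVP in the gas phase, with each barrier counted from the separated molecules, wherever nothing else is named. The calculation gives a barrier of 11.7 kcal/mol at ωB97M-V/def2-TZVP//B3LYP-D3(BJ)/def2-SVP in the gas phase, in electronic energy, above the separated molecules.

Do the two molecules have to start apart? The same saddle point also carries a barrier of 19.1 kcal/mol at ωB97M-V/def2-TZVP//B3LYP-D3(BJ)/def2-SVP in the gas phase, in electronic energy, above the complex of the two partners.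

Now keep that question and turn to the method that optimised the geometries. How far apart do the two zeros lie there? Counted from the complex of the two partners the barrier in electronic energy at B3LYP-D3(BJ)/def2-SVP in the gas phase is 10.5 kcal/mol higher than counted from the separated molecules. The depth of the complex is no sharp number here: in a double-zeta basis close partners borrow each other's basis functions, and that lowers both the complex and the transition state by a few kcal/mol against the separated molecules.

Leave the zero there and return to the separated molecules. What does a change of method alone do to the number? Across the methods, one set of structures, the saddle point and the minima on both sides as optimised at B3LYP-D3(BJ)/def2-SVP, gives a barrier in electronic energy above the separated molecules in the gas phase of 4.9 kcal/mol at B3LYP-D3(BJ)/def2-SVP, 5.9 kcal/mol at B3LYP-D3(BJ)/6-31G(d), 8.0 kcal/mol at B3LYP-D3(BJ)/def2-TZVP, 10.4 kcal/mol at ωB97X-D/def2-SVP and 11.7 kcal/mol at ωB97M-V/def2-TZVP.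

Take the shifts one at a time. Going from B3LYP-D3(BJ)/def2-SVP to B3LYP-D3(BJ)/6-31G(d)//B3LYP-D3(BJ)/def2-SVP, in electronic energy in the gas phase, moves the barrier, counted from the separated molecules, by 1.0 kcal/mol: the two values count as about the same. Next, going from B3LYP-D3(BJ)/def2-SVP to B3LYP-D3(BJ)/def2-TZVP//B3LYP-D3(BJ)/def2-SVP, in electronic energy in the gas phase, raises the barrier, counted from the separated molecules, by 3.1 kcal/mol. Then, going from B3LYP-D3(BJ)/def2-SVP to ωB97X-D/def2-SVP//B3LYP-D3(BJ)/def2-SVP, in electronic energy in the gas phase, raises the barrier, counted from the separated molecules, by 5.5 kcal/mol.

Where does the step lead, then? The step ends with a reaction energy of -24.1 kcal/mol at ωB97M-V/def2-TZVP//B3LYP-D3(BJ)/def2-SVP in the gas phase, in electronic energy, between the minima at the two ends of the path. The same path has a reaction energy of -17.4 kcal/mol at B3LYP-D3(BJ)/def2-SVP in the gas phase, in electronic energy, between the minima at the two ends of the path.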